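On the board we write the first reaction, `C[C:6](C)=[CH:11]N.N[CH:9]=[O:13]>>C[C:6]1(C)[O:13][CH:9](N)[CH:11]1N`, and beside it the second reaction, `O[CH2:5]O.C=[C:10]=[CH:2][CH:7]=[CH2:3]>>C=[C:10](/[CH:2]=[CH:7]\[CH3:3])[CH:5](O)O`. Let us read the drawings slowly, atom by atom, and take them one at a time.

The first reaction starts from a small alkene. C6 carries two methyl groups, C11 carries an amino group and a hydrogen, and the double bond runs between these carbons. With it goes formamide, where C9 carries an amino group and a hydrogen and is double-bonded to O13. So the drawing holds a carbon-carbon double bond and a carbon-oxygen double bond, and we ask what becomes of them. Two bonds form. C11-C9 forms between the alkene carbon with the amino group and the formamide carbon. C6-O13 forms between the alkene carbon with the methyl groups and the oxygen. C6-C11 drops to a single bond, and C9-O13 drops to a single bond. Each of the old double bonds remains in the product, now with single-bond order in the drawing. The product is a ring of four atoms, C6, O13, C9 and C11: three carbons and one oxygen. The carbonyl group of formamide is gone, and its oxygen now stands in the ring between C6 and C9. The methyl groups stay on C6, and the amino groups stand on the neighbouring ring carbons C9 and C11. Every hydrogen ends on the atom that held it at the start: on the methyl groups, on the amino groups, on C9 and on C11. At the transition state the reacting atoms form a ring of four atoms. We now put the ring closure to the calculation. The level is ωB97M-V/def2-TZVP on geometries from B3LYP-D3(BJ)/def2-SVP in the gas phase throughout; each barrier is counted from the separated molecules. Temperature 298.15 K; zero-point and thermal terms from a frequency calculation at B3LYP-D3(BJ)/def2-SVP. The barrier of the first reaction, kind by kind, in kcal/mol: 57.4 (electronic energy), 58.0 (with zero-point energy), 57.1 (enthalpy), 70.6 (free energy, harmonic, 1 atm), 68.8 (free energy, low modes after Grimme, 1 M).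

The second reaction starts from methanediol, where C5 carries two hydroxyl groups and two hydrogens, one of them H5. With it goes a chain of five carbons. A methylene end is double-bonded to C10, C10 is double-bonded to C2, a single bond joins C2 to C7, and C7 is double-bonded to the methylene end C3. The hydrogens here stand on the hydroxyl oxygens, on C5 and on every chain carbon except C10. Let us follow H5 with a finger. C5-H5 breaks and C3-H5 forms, and the end of the chain becomes a methyl group. Now we follow C5. C5-C10 forms, and the carbon with the hydroxyl groups ends on the central carbon of the adjacent double bonds. Along the chain the double bonds shift: C10-C2 drops to a single bond, C2-C7 rises to a double bond, and C3-C7 drops to a single bond. C10 keeps its double bond to the methylene end. At the transition state the reacting atoms form a ring of six atoms, with H5 among them. The product, though, is an open chain, and both hydroxyl groups are still on C5.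

Now we look from one drawing to the other. In each reaction two bonds form, and in each the product holds every atom of what went in. The first reaction ends in a ring and the second in an open chain. The first carries amino groups and a carbonyl group, the second hydroxyl groups and no nitrogen at all. We give the hydrogen shift the same treatment on the board. For the second reaction, in kcal/mol: 54.8 in electronic energy, 52.9 with zero-point energy, 52.3 as an enthalpy, 64.6 as a free energy (harmonic, 1 atm), 63.0 as a free energy (low modes after Grimme, 1 M). From 1 atm to 1 M both free-energy barriers fall by 1.9 kcal/mol at 298.15 K (RT ln 24.46): in each reaction two molecules become one saddle point. What is left of the last step once the standard state is set aside, +0.1 in the first reaction and +0.3 kcal/mol in the second, is the low modes' treatment after Grimme.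

With the two drawings next to each other on the board, in the second reaction a hydrogen is among the atoms whose bonds form or break, in the first reaction none is; both start from two molecules and end as one; the two are paired because their electronic barriers lie within 5.0 kcal/mol, their heavy atoms within three, they share no molecule and are not of one class. In electronic energy the first reaction's barrier is the higher by 2.6 kcal/mol, in free energy (low modes after Grimme, 1 M) by 5.8 kcal/mol: the gap has grown by 3.2 kcal/mol. Zero-point energy changes the first reaction's barrier less the second's by +2.5, the step to enthalpy by -0.3, the step to free energy by +1.2 and the last step by -0.2 kcal/mol; a plus raises the first reaction's barrier against the second's. Of the four steps zero-point energy moves the gap most; that step leads in 57 of every 100 pairs of this kind (a hydrogen at the changing bonds in one reaction alone; both from two molecules to one) chosen as this one is, computed alike, in which one step leads at all. Adding zero-point energy moves the second reaction's barrier by -1.9 and the first reaction's by +0.6 kcal/mol: the second reaction's step is the lower. In the second reaction as drawn, C5-H5 stands on the carbon that bears both hydroxyl groups. Counted off the drawings, the first reaction has twelve bonds to hydrogen at its start and the second ten. The first reaction has twelve modes above 2,500 cm-1 in the two separate molecules and twelve at the saddle point; the second has ten and nine; in both the first count equals the number of bonds to hydrogen atoms; C5-H5, the one bond to hydrogen that breaks in the second reaction, stands beside one such mode that is missing at its saddle point; the first reaction has no bond to hydrogen that breaks and keeps every such mode. The first reaction's zero-point step has -0.2 from the modes above 2,500 cm-1 and +0.8 kcal/mol from all other modes together, the second's -4.5 and +2.6 kcal/mol: the part of the modes above 2,500 cm-1 is the lower in the second reaction. The zero-point step is the lower where a hydrogen is among the atoms whose bonds form or break, as in 67 of 100 pairs of this kind; here every pair of the kind is counted, whichever step leads, and only the two zero-point steps are compared. In the second reaction one stretch of a bond to hydrogen, a mode above 2,500 cm-1, is there in the two separate molecules and not at the saddle point: that of the bond that breaks; its zero-point energy comes off the barrier; of the gap of 4.3 kcal/mol that the modes above 2,500 cm-1 put between the two zero-point steps, all other modes together close 1.8 kcal/mol again.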